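`Cc1ccc(-[c:2]2[n:8][n:4](C3CC3)[c:7](=O)[o:1]2)cc1`

The question is what has to happen to the bonds C2-O1 and N4-C7 in `Cc1ccc(-[c:2]2[n:8][n:4](C3CC3)[c:7](=O)[o:1]2)cc1>>Cc1ccc([C:2]#[N+:8][N-:4]C2CC2)cc1.O=[C:7]=[O:1]`, and what barrier the step carries. The step drawn here, read from left to right, is a loss of carbon dioxide from a 1,3,4-oxadiazol-2(3H)-one to a nitrile imine. C2-O1 and N4-C7 are the two bonds that break, and the drawing has no bond that forms between atoms that were apart in the reactant. The reactant `Cc1ccc(-[c:2]2[n:8][n:4](C3CC3)[c:7](=O)[o:1]2)cc1` is built on a five-membered ring that runs C2, N8, N4, C7, O1 and back to C2. C2 carries a para-tolyl group and stands between N8 and O1. N4 carries a cyclopropyl group on its nitrogen and stands between N8 and C7. C7 carries a carbonyl oxygen outside the ring and is bonded to three heteroatoms: N4, O1 and that oxygen. N8 and O1 carry no substituent. With both bonds cut, the ring opens into two fragments. One is `O=[C:7]=[O:1]`: C7 now bears two oxygens, and C7-O1 rises to a double bond. The other is the open chain `Cc1ccc([C:2]#[N+:8][N-:4]C2CC2)cc1`, in which C2-N8 is drawn as a triple bond. C2 now bears the para-tolyl group and N8, N8 carries a positive formal charge, and N4 carries a negative formal charge beside its cyclopropyl group. Gas phase, electronic energies, barriers from the reactant at its lowest located minimum; the geometries come from B3LYP-D3(BJ)/def2-SVP. +0.1 kcal/mol: by so much this step's barrier moves from B3LYP/def2-SVP, 54.5 kcal/mol, to B3LYP-D3(BJ)/def2-SVP, 54.6 kcal/mol. In its class 111 steps are computed alike, median move +0.1 kcal/mol; between -0.3 kcal/mol and +0.2 kcal/mol fall eight of ten moves: this step lies inside that span. The class's median move, +0.1 kcal/mol, is slight, and the allowance is what counts; for a next step computed alike, put the B3LYP-D3(BJ)/def2-SVP barrier at the B3LYP/def2-SVP barrier plus the class's median, allowance 0.4 kcal/mol: of the steps counted, eight of ten or more bear that out. With nothing added this step's barriers at B3LYP/def2-SVP and at B3LYP-D3(BJ)/def2-SVP lie 0.1 kcal/mol apart; after the median is added the sum, 54.6 kcal/mol, stands 0.0 kcal/mol away, within the allowance. None of the 111 steps counted is this step.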